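`C[c:6]1[n:7][n:4][cH:11][n:2][n:9]1.COC(=O)O[CH:1]=[CH2:5]`

C6 of the ring carries a methyl group and C11 carries a hydrogen; C6 is bonded to the ring nitrogens N7 and N9, C11 to N2 and N4. On the alkene, C1 carries a hydrogen and the oxygen of the methyl carbonate group, and C5 is a bare methylene end. The step as drawn: `C[c:6]1[n:7][n:4][cH:11][n:2][n:9]1.COC(=O)O[CH:1]=[CH2:5]>>COC(=O)O[C@H:1]1[C@H:11]2[N:4]=[N:7][C@:6](C)([N:9]=[N:2]2)[CH2:5]1`. As drawn, from left to right, this step is a Diels-Alder reaction of an azine with an alkene.

The azine `C[c:6]1[n:7][n:4][cH:11][n:2][n:9]1` is a six-membered ring of two carbons and four nitrogens. C6 and C11 stand across the ring from each other, and the nitrogens form two bonded pairs, N7 with N4 and N9 with N2. The alkene `C=COC(=O)OC` is a vinyl carbonate: one carbon of its double bond is attached through oxygen to a carbonyl carbon, and that carbonyl carbon also bears a methoxy group.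

C6-C5 forms, joining the ring carbon with the methyl group to the methylene end. C11-C1 forms, joining the ring carbon with the hydrogen to the alkene carbon with the oxygen. C5-C1 drops to a single bond. Four ring bonds, C6-N7, C6-N9, N2-C11 and N4-C11, each drop to a single bond. N7-N4 and N9-N2 each rise to a double bond.

The product `COC(=O)O[C@@H:1]1[CH2:5][C@:6]2(C)[N:7]=[N:4][C@H:11]1[N:2]=[N:9]2` is bicyclic: C6 and C11 are bridgeheads linked by three two-atom bridges, namely the two nitrogen pairs and the C1 and C5 unit. C6 now bears the methyl group and C5, C11 bears its hydrogen and C1, and C1 keeps its carbonate oxygen.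

Gas phase, electronic energies, barriers from the separated molecules; the geometries come from B3LYP-D3(BJ)/def2-SVP. From B3LYP/def2-SVP to B3LYP-D3(BJ)/def2-SVP this step's barrier goes from 20.1 kcal/mol to 10.6 kcal/mol: by -9.5 kcal/mol. For that change the class's median is -10.9 kcal/mol over 221 steps computed alike; eight of ten lie between -12.2 kcal/mol and -9.5 kcal/mol; this step lies at the upper edge of that span. What to allow for on a next step of this class computed alike: 1.4 kcal/mol around the barrier at B3LYP/def2-SVP with the class's median added, as in eight of ten or more of these steps. On this step itself 20.1 kcal/mol with the median added gives 9.2 kcal/mol, 1.4 kcal/mol from the 10.6 kcal/mol at B3LYP-D3(BJ)/def2-SVP: within that allowance.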